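`C[C:8]#[N+:6][S-:4].CO/[CH:9]=[CH:3]/C=O`

What does exchanging a methyl group for a cyanomethyl group on C8 do to the barrier of the ring closure between `C[C:8]#[N+:6][S-:4]` or `N#CCC#[N+][S-]` and `CO/[CH:9]=[CH:3]/C=O`?

In the partner common to both reactions, the aldehyde group sits directly on C3 and the methoxy group directly on C9, the two carbons of the alkene. The other reactant is a chain of three atoms, C8, N6 and S4. In the methyl member C8 bears a methyl group. In the cyanomethyl member it bears a methylene carbon that carries the cyano group. Nothing else differs. C8-C3 forms and S4-C9 forms, while C3-C9 drops to a single bond and C8-N6 drops to a double bond. Each product holds a five-membered ring with one sulfur and one nitrogen. The change therefore stands on an atom that gains a bond, and the cyano group stands one carbon further off.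

The forecaster reasoned that the methyl group would slightly raise the donor orbital of the chain. It reasoned that this would help the attack of C8 on the carbon C3, but it was probably mistaken to cast C8 as the donor, since the nucleophilic end of a nitrile sulfide is the sulfur and C3 is the electron-rich carbon of the alkene. The forecaster expected the cyano group to withdraw density through the methylene spacer and, on the same premise, to weaken the supposed nucleophilic character of C8. The forecaster concluded that the methyl member would have the lower barrier, and it expected the spacer to attenuate the gap.

What follows is electronic energy at ωB97M-V/def2-TZVP on geometries from B3LYP-D3(BJ)/def2-SVP in the gas phase wherever nothing else is named, with each barrier counted from the separated molecules. The blind forecast that the methyl member would have the lower barrier does not hold: the barrier in electronic energy above the separated molecules at ωB97M-V/def2-TZVP//B3LYP-D3(BJ)/def2-SVP in the gas phase for the cyanomethyl member, 2.6 kcal/mol, is lower than that for the methyl member, 6.4 kcal/mol. On the size of the gap, the blind forecast of 1.5 kcal/mol for the gap by which the methyl member would lie below the other, both barriers taken in electronic energy above the separated molecules at ωB97M-V/def2-TZVP//B3LYP-D3(BJ)/def2-SVP in the gas phase, came out 5.3 kcal/mol too large. In the calculation, the barrier in electronic energy above the separated molecules at ωB97M-V/def2-TZVP//B3LYP-D3(BJ)/def2-SVP in the gas phase of the methyl member lies 3.8 kcal/mol above that of the cyanomethyl member.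

Now to the two transition states. By bond order is meant the Wiberg bond order in the IAO basis, by charge the IAO charge, at B3LYP-D3(BJ)/def2-SVP. The transition state is early in both members. The varied group stands on C8. The bond to ask about is C8-C3, and then S4-C9. How far has each bond come, and what charge sits on S4, C3 and C9? The two members are about the same in the share of its change in bond order that C8-C3 has made, the share of its change in bond order that S4-C9 has made, the charge on S4, the charge on C3 and the charge on C9, all at the transition state.

What sits on C8 itself, the atom that bears the group? The cyanomethyl member has a charge of 0.14 e on C8 at the transition state of the cyanomethyl member, and the methyl member has a charge of 0.16 e on C8 at the transition state of the methyl member.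

The step ends at the ring products, `CO[C@@H]1SN=C(CC#N)[C@H]1C=O` for the cyanomethyl member and `CO[C@H]1SN=C(C)[C@@H]1C=O` for the methyl member. Between the two sides of each step, the reaction energy in electronic energy between the separate, relaxed molecules of the two sides at ωB97M-V/def2-TZVP//B3LYP-D3(BJ)/def2-SVP in the gas phase for the methyl member, -40.8 kcal/mol, is higher than that for the cyanomethyl member, -49.6 kcal/mol.

The last question is what the two barriers look like at the level of the geometries. There, the barrier in electronic energy above the separated molecules at B3LYP-D3(BJ)/def2-SVP in the gas phase for the cyanomethyl member, -2.3 kcal/mol, is lower than that for the methyl member, 1.8 kcal/mol.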